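What has to happen to the bonds in `CC[C@@H:3]1[CH2:7][c:1]2[cH:10][cH:5][cH:8][cH:6][c:4]21>>CC/[CH:3]=[c:4]1/[c:1](=[CH2:7])[cH:10][cH:5][cH:8][cH:6]1`, and how high is the barrier?

Start with the bonds, by label. C3-C7 breaks. It is the one bond that does, and no new bond closes between atoms that stand apart in the reactant: every other change lies between atoms that are already joined. To see those changes, read the reactant, `CC[C@@H:3]1[CH2:7][c:1]2[cH:10][cH:5][cH:8][cH:6][c:4]21`. It is a six-membered carbon ring with a four-membered ring fused to it, and that small ring is made of C1, C4, C3 and C7. C1 and C4 are the two fusion carbons, shared by both rings. C3 carries the ethyl group and one hydrogen, and C7 is the methylene carbon.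

Cut C3-C7 and the four-membered ring is gone. C3 keeps C4 as its link to the six-membered ring, and C7 keeps C1. C3-C4 rises to a double bond. C1-C7 rises to a double bond. Now look at C1 and C4 in the product, `[CH2:7]=[c:1]1[cH:10][cH:5][cH:8][cH:6]/[c:4]1=[CH:3]\CC`. Each has three neighbours and room for one double bond, and that double bond lies outside the ring, to C7 on C1 and to C3 on C4. So C1-C4 drops to a single bond, C6-C4 drops to a single bond, and C1-C10 drops to a single bond. The six-membered ring keeps two double bonds of its own in new places: C10-C5 rises to a double bond, and C8-C6 rises to a double bond, while C5-C8 between them drops to a single bond. The ethyl group stays on C3 throughout, while C3 itself starts as a stereocentre and ends as a carbon of a double bond.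

How high is the pass between these two structures?

Energies are electronic, at B3LYP-D3(BJ)/def2-SVP; the barrier is counted from the minimum at the reactant end of the path; each number in a solvent rests on single points at the gas-phase geometries and is set against the gas phase; 0.5 kcal/mol or less counts as about the same. For this ring opening the calculation gives a barrier of 40.0 kcal/mol in the gas phase. In acetonitrile the conductor-like model lowers the barrier by 0.4 kcal/mol and SMD raises it by 0.1 kcal/mol: both count as about the same as in the gas phase. In toluene the conductor-like model lowers the barrier by 0.2 kcal/mol and SMD raises it by 0.5 kcal/mol: both count as about the same as in the gas phase. Between the two solvents in the conductor-like model the barrier differs by 0.2 kcal/mol, which counts as about the same. The charges are IAO charges. The labelled atoms are C3, C7 and the ring carbons C1, C4, C5, C6, C8 and C10 as drawn, and at them C3-C7 breaks, C3-C4 rises to a double bond, C1-C7 rises to a double bond, C1-C4, C6-C4, C1-C10 and C5-C8 each drop to a single bond, and C10-C5 and C8-C6 each rise to a double bond. The labelled atoms bear 0.12 e more charge, whatever its sign, at the transition state than at the reactant end of the path. In every 100 steps computed alike whose labelled atoms bear over 0.10 e more charge, signs aside, at the transition state, acetonitrile in the conductor-like model lowers the barrier in 64, raises it in 16 and leaves it about the same in 20: this step belongs to the 20 with about the same barrier; in SMD acetonitrile leaves this step's barrier about the same.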